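`CC1=C(C=O)[C@H:9]2[N:8]=[N:1][C@:3]1(C)[N:4]=[N:7]2`

C3 carries a methyl group, and the alkene carbon next to it carries a second methyl group. C9 carries a hydrogen, and the alkene carbon next to it carries the formyl group. Three links join C3 to C9: the carbon-carbon double bond, the nitrogen pair N1 and N8, and the nitrogen pair N4 and N7.

The step as drawn runs `CC1=C(C=O)[C@H:9]2[N:8]=[N:1][C@:3]1(C)[N:4]=[N:7]2>>Cc1c(C=O)[cH:9][n:8][n:1][c:3]1C.[N:7]#[N:4]`.

The step drawn here, read from left to right, is a retro-Diels-Alder loss of dinitrogen from the bicyclic adduct of an azine and an alkyne.

The bonds C3-N4 and N7-C9 break, and N4 and N7 leave as dinitrogen. The organic product has one six-membered ring, which holds two adjacent nitrogens and keeps the formyl group and both methyl groups.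

How high is the saddle point between these structures? What happens to that number when the kind of energy changes? And from which point on the path is it counted?

The height comes first, and it needs a convention: here the level is ωB97M-V/def2-TZVP//B3LYP-D3(BJ)/def2-SVP in the gas phase, energies are told in electronic energy and a barrier is measured from the reactant at its lowest located minimum, save where something else is named. The step has a 2.9 kcal/mol barrier above the reactant at its lowest located minimum, in electronic energy at ωB97M-V/def2-TZVP//B3LYP-D3(BJ)/def2-SVP in the gas phase.

What does nuclear motion do to this number? With zero-point energy, the step has a 2.0 kcal/mol barrier above the reactant at its lowest located minimum, in electronic energy with zero-point energy at ωB97M-V/def2-TZVP//B3LYP-D3(BJ)/def2-SVP in the gas phase. Enthalpy brings a 2.0 kcal/mol barrier above the reactant at its lowest located minimum, in enthalpy at ωB97M-V/def2-TZVP//B3LYP-D3(BJ)/def2-SVP in the gas phase.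

The free energy of activation is the difference in free energy between the saddle point and the reactant, the quantity that enters the rate of a step.

Which value does it take here? The harmonic treatment gives a 2.1 kcal/mol barrier above the reactant at its lowest located minimum, in free energy (harmonic, 1 atm) at ωB97M-V/def2-TZVP//B3LYP-D3(BJ)/def2-SVP in the gas phase. A change of standard state gives a 2.1 kcal/mol barrier above the reactant at its lowest located minimum, in free energy (harmonic, 1 M) at ωB97M-V/def2-TZVP//B3LYP-D3(BJ)/def2-SVP in the gas phase.

How do the low modes enter? Their treatment after Grimme leads to a 2.0 kcal/mol barrier above the reactant at its lowest located minimum, in free energy (low modes after Grimme, 1 atm) at ωB97M-V/def2-TZVP//B3LYP-D3(BJ)/def2-SVP in the gas phase. The other standard state then leads to a 2.0 kcal/mol barrier above the reactant at its lowest located minimum, in free energy (low modes after Grimme, 1 M) at ωB97M-V/def2-TZVP//B3LYP-D3(BJ)/def2-SVP in the gas phase. At B3LYP-D3(BJ)/def2-SVP in the gas phase, free energy (low modes after Grimme, 1 M) in place of electronic energy moves the barrier, counted from the reactant at its lowest located minimum, by 0.9 kcal/mol: the two values count as about the same.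

The question of the zero remains. All these barriers start from the reactant at its lowest located minimum. The minimum at the reactant end of the path is a starting point of its own. Counted from there, the step has a 2.1 kcal/mol barrier above the minimum at the reactant end of the path, in electronic energy at ωB97M-V/def2-TZVP//B3LYP-D3(BJ)/def2-SVP in the gas phase.

Where does the step lead, once the dinitrogen has left?

The step shows a reaction energy that comes to -58.5 kcal/mol between the minima at the two ends of the path, in electronic energy at B3LYP-D3(BJ)/def2-SVP in the gas phase.

It also shows a reaction energy that comes to -60.7 kcal/mol between the minima at the two ends of the path, in electronic energy at ωB97M-V/def2-TZVP//B3LYP-D3(BJ)/def2-SVP in the gas phase.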